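`O=[C:3]=[CH:6]Br.BrC=[C:8]=[O:4]`

Two bonds have to be made here: C6-C8 forms and C3-O4 forms. No bond is cut outright. The two molecules that meet are alike, each being `O=C=CBr`, yet they play different parts, as the labelled reaction shows: `O=[C:3]=[CH:6]Br.BrC=[C:8]=[O:4]>>O=[C:3]1[C@H:6](Br)/[C:8](=C/Br)[O:4]1`.

What does each molecule bring? One offers its carbon-carbon double bond, C3 and the bromine-bearing C6. The other offers its carbon-oxygen double bond, C8 and O4. In the drawn product C6-C3 drops to a single bond, and C8-O4 drops to a single bond as well.

What comes out? The product `O=[C:3]1[O:4]/[C:8](=C\Br)[C@H:6]1Br` holds a four-membered ring made of C3, C6, C8 and O4. C3 keeps its outer oxygen as a carbonyl group. C8 keeps its double bond to the outer carbon that bears bromine. C6 becomes a stereocentre carrying hydrogen and bromine.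

How high is the saddle point between the two sides, and how much does the answer depend on the level named with it? A convention is needed before any energy is given: unless something else is named, an energy here is an electronic energy at B3LYP-D3(BJ)/def2-SVP in the gas phase, and a barrier is counted from the separated molecules. The saddle point and the minima on both sides were optimised at B3LYP-D3(BJ)/def2-SVP, and every other level is a single point on those structures.

What does the geometry's own level say? For the climb the calculation finds a 12.1 kcal/mol barrier in electronic energy above the separated molecules at B3LYP-D3(BJ)/def2-SVP in the gas phase. For the whole step there is a reaction energy in electronic energy between the separate, relaxed molecules of the two sides at B3LYP-D3(BJ)/def2-SVP in the gas phase that comes to -34.2 kcal/mol.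

What happens when only the basis set is exchanged? The same structures then show a 9.9 kcal/mol barrier in electronic energy above the separated molecules at B3LYP-D3(BJ)/6-31G(d)//B3LYP-D3(BJ)/def2-SVP in the gas phase. As for the shift, set against B3LYP-D3(BJ)/def2-SVP, B3LYP-D3(BJ)/6-31G(d)//B3LYP-D3(BJ)/def2-SVP lowers the barrier, counted from the separated molecules, by 2.2 kcal/mol, both in electronic energy in the gas phase. Across the step this level has a reaction energy in electronic energy between the separate, relaxed molecules of the two sides at B3LYP-D3(BJ)/6-31G(d)//B3LYP-D3(BJ)/def2-SVP in the gas phase that comes to -36.6 kcal/mol.

What of the next level, with another functional and another basis set? Here the single points yield a 14.4 kcal/mol barrier in electronic energy above the separated molecules at M06-2X/def2-TZVP//B3LYP-D3(BJ)/def2-SVP in the gas phase. In the comparison, set against B3LYP-D3(BJ)/def2-SVP, M06-2X/def2-TZVP//B3LYP-D3(BJ)/def2-SVP raises the barrier, counted from the separated molecules, by 2.3 kcal/mol, both in electronic energy in the gas phase. The step as a whole carries a reaction energy in electronic energy between the separate, relaxed molecules of the two sides at M06-2X/def2-TZVP//B3LYP-D3(BJ)/def2-SVP in the gas phase that comes to -33.2 kcal/mol.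

One level remains. Its single points on the two sides lead to a reaction energy in electronic energy between the separate, relaxed molecules of the two sides at ωB97X-D/def2-TZVP//B3LYP-D3(BJ)/def2-SVP in the gas phase that comes to -33.2 kcal/mol. For the saddle point they give a 15.6 kcal/mol barrier in electronic energy above the separated molecules at ωB97X-D/def2-TZVP//B3LYP-D3(BJ)/def2-SVP in the gas phase. For the shift, set against B3LYP-D3(BJ)/def2-SVP, ωB97X-D/def2-TZVP//B3LYP-D3(BJ)/def2-SVP raises the barrier, counted from the separated molecules, by 3.5 kcal/mol, both in electronic energy in the gas phase.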